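Study note for later, on one step: `COC(=O)[CH:3]=[C:1](C)C.FC(F)(F)[C:8](=[O:10])[O:5][OH:7]>>COC(=O)[C@H:3]1[C:1](C)(C)[O:7]1.FC(F)(F)[C:8]([OH:10])=[O:5]`.

The forecaster reasoned first from the trifluoromethyl group on C8, which should make the peroxide a very strong electrophilic oxygen donor. As drawn, from left to right, this step is an epoxidation of an alkene by a peracid (the Prilezhaev reaction). Partner A is `COC(=O)[CH:3]=[C:1](C)C`, which bears C1 and C3, and partner B is `[O:10]=[C:8]([O:5][OH:7])C(F)(F)F`, which bears H7, O5, O7, C8 and O10.

Reading the drawing atom by atom: C1 and C3 share the double bond, C1 carries two methyl groups, and C3 carries the ester group and one hydrogen. On the other molecule, C8 carries the trifluoromethyl group, O10 as its carbonyl oxygen and O5 as the link to the peroxide, and O7 is the outer peroxide oxygen, holding H7. C3-O7, C1-O7 and H7-O10 form; O7-H7 and O7-O5 break. C3-C1 drops to a single bond, O5-C8 rises to a double bond, and C8-O10 drops to a single bond. The product with the ester group holds a three-membered ring of two carbons and one oxygen. The ester group and both methyl groups stay where they are drawn.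

The forecaster expected the strong donor to lower the barrier. It expected the ester group on C3 to withdraw electron density from the double bond and to raise the barrier. It reasoned that the two methyl groups on C1 would push density back and partly compensate. The forecaster judged that these effects would partly cancel in one figure for the barrier.

For the geometry, the transferring oxygen should sit closer to the carbon that could least support positive charge and farther from the carbon that could stabilise it. The forecaster reasoned that C1 could bear cationic character, so C1-O7 should be the longer distance and C3-O7 the shorter one. The forecaster thought that the peroxide bond would only be starting to stretch and that the new carbon-oxygen bonds would still be long. It concluded that the transition state would be early on the path to the epoxide.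

Now the calculation, and the height of the climb. First the convention: energies are given in electronic energy at ωB97M-V/def2-TZVP//B3LYP-D3(BJ)/def2-SVP in the gas phase and a barrier is counted from the separated molecules, unless something else is named. In the calculation, on the geometries optimised at B3LYP-D3(BJ)/def2-SVP, the saddle point's and those of the minima on both sides, the barrier in electronic energy above the separated molecules in the gas phase comes to 7.1 kcal/mol at B3LYP-D3(BJ)/def2-SVP, 5.8 kcal/mol at B3LYP-D3(BJ)/6-31G(d), 22.6 kcal/mol at M06-2X/def2-TZVP, 11.1 kcal/mol at PBE0-D3(BJ)/def2-SVP and 18.2 kcal/mol at ωB97M-V/def2-TZVP. The blind forecast of 13.0 kcal/mol for the barrier in electronic energy above the separated molecules at ωB97M-V/def2-TZVP//B3LYP-D3(BJ)/def2-SVP in the gas phase lies 5.2 kcal/mol under the calculated value. The whole step comes with a -52.3 kcal/mol reaction energy at ωB97M-V/def2-TZVP//B3LYP-D3(BJ)/def2-SVP in the gas phase, in electronic energy, between the separate, relaxed molecules of the two sides.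

On to the saddle point, which has a single imaginary frequency of 385i cm-1. Take the bond to the carbon with the ester group: the optimised structure has C3-O7 measuring 2.07 Å at the transition state. The forecast of 1.98 Å for C3-O7 is 0.09 Å shorter than the calculated value and counts as a hit. At the carbon with the two methyl groups, the calculation places C1-O7 measuring 2.13 Å. The forecast of 2.15 Å for C1-O7 is 0.02 Å longer than the calculated value and counts as a hit. The peroxide link shows O7-O5 measuring 1.43 Å at the reactant end of the path and O7-O5 measuring 1.82 Å at the transition state. This bond has stretched further than the forecaster expected. For the hydrogen in transit, the saddle point has O7-H7 measuring 1.00 Å and H7-O10 measuring 1.74 Å.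

Orbitals next. Partner A has the HOMO of partner A at -7.1 eV at B3LYP-D3(BJ)/def2-SVP, and partner B has the LUMO of partner B at -1.7 eV at B3LYP-D3(BJ)/def2-SVP. The gap from the HOMO of partner B to the LUMO of partner A at B3LYP-D3(BJ)/def2-SVP, 7.6 eV, is larger than the gap from the HOMO of partner A to the LUMO of partner B at B3LYP-D3(BJ)/def2-SVP, 5.5 eV. Then the electrons. The bond orders are of Wiberg's kind, in the IAO basis and the charges are IAO charges, at B3LYP-D3(BJ)/def2-SVP. Partner A has given up 0.35 e of charge at the transition state, and partner B has taken up 0.35 e of charge at the transition state. Inside partner B, O5 carries a charge of -0.16 e on O5 at the reactant end of the path and a charge of -0.32 e on O5 at the transition state.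

What about the bonds themselves? The two new bonds to O7 stand at a bond order of 0.30 for C3-O7 and a bond order of 0.24 for C1-O7. The two bonds that break show a bond order of 0.52 for O7-O5 and a bond order of 0.74 for O7-H7. Around C8 the saddle point has a bond order of 1.33 for O5-C8 and a bond order of 1.63 for C8-O10. Between the alkene carbons sits a bond order of 1.42 for C3-C1.

And the course of the path? The path runs in one stage. Along the path O7-O5 changes before O7-H7, and along the path H7-O10 and O7-H7 change together. The motion of the saddle point comes next: C3-O7 makes up 36% of the stretching of the several forming and breaking bonds in the imaginary mode, and O7-O5 makes up 33% of the stretching of the several forming and breaking bonds in the imaginary mode.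

How far has each bond come by this point? O7-O5 stands at 47% of its change in bond order at the transition state, and C3-O7 stands at 33% of its change in bond order. On the hydrogen's side, H7-O10 stands at 15% of its change in bond order. The several forming and breaking bonds have made 24% of their change in bond order on average. The blind forecast that the transition state would be early holds: the transition state is early.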